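In the reaction `COc1cccc[n:3]1.N#C[CH2:8][Br:4]>>COc1cccc[n+:3]1[CH2:8]C#N.[Br-:4]`, a methoxy group sits on the ring carbon next to N3, and C8 carries a cyano group as well as Br4. Between the two sides N3-C8 forms and C8-Br4 breaks, so the neutral ring nitrogen ends up cationic and Br4 ends up as bromide. As drawn, from left to right, this step is a Menshutkin-type alkylation of an azine at nitrogen by an alkyl halide.

From these structures one would expect N3 to attack C8 from the back side and Br4 to depart in a single event. The forecaster expected one transition state and no intermediate. It reasoned that the medium would stabilise the separating charges throughout and that no distinct ion-pair minimum would appear. The cyano group on C8 should make that carbon more electrophilic and should lower the barrier. The methoxy group next to N3 should reduce the basicity of the nitrogen and should raise the barrier somewhat. Bromide was expected to be a good leaving group. The forecaster inferred a single estimate of the barrier from this balance. The forecaster reasoned that the cyano group would tolerate negative charge at C8. N3 could then come close before C8-Br4 had loosened much, and N3-C8 was expected to form slightly ahead of the breaking of C8-Br4. The transition state was expected to be central because charge separation should be only partly developed there.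

The path can now be followed from the complex of the two partners. What follows is electronic energy at B3LYP-D3(BJ)/ma-def2-SVP (with p functions on hydrogen) in a conductor-like polarizable continuum model of acetonitrile wherever nothing else is named, with each barrier counted from the complex of the two partners; the geometries were optimised in that medium too. The bond orders are of Wiberg's kind, in the IAO basis and the charges are IAO charges. For the atoms around C8, at 26% of the stretch of the path in which the bonds change the electronic energy at B3LYP-D3(BJ)/ma-def2-SVP (with p functions on hydrogen) in a conductor-like polarizable continuum model of acetonitrile is 11.0 kcal/mol above the complex of the two partners, with N3-C8 at 2.33 Å (bond order 0.15), C8-Br4 at 2.25 Å (0.73).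

Where does the transition state lie? The transition state lies at 46% of the stretch of the path in which the bonds change. The blind forecast that the transition state would be central holds: the two forming and breaking bonds have made 42% of their change in bond order at the transition state, on average: by that measure (under 40% early, over 60% late) it is central; where it lies on the way, in per cent of the stretch, is another measure. On the nitrogen side, N3-C8 reaches half of its change at 59% of the stretch of the path in which the bonds change; on the bromine side, C8-Br4 reaches half of its change at 47% of that stretch. As for their sequence, the blind forecast that N3-C8 would change before C8-Br4 along the path has the numbers leaning against it: they put C8-Br4 ahead, though not by enough on every measure for a firm call.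

How high is the transition state? The calculation finds a barrier of 21.3 kcal/mol in electronic energy above the complex of the two partners at ωB97M-V/def2-TZVP//B3LYP-D3(BJ)/ma-def2-SVP (with p functions on hydrogen) in a conductor-like polarizable continuum model of acetonitrile. The path itself has a barrier of 14.2 kcal/mol in electronic energy above the complex of the two partners at B3LYP-D3(BJ)/ma-def2-SVP (with p functions on hydrogen) in a conductor-like polarizable continuum model of acetonitrile. The blind forecast of 19.0 kcal/mol for the barrier in electronic energy above the complex of the two partners at B3LYP-D3(BJ)/ma-def2-SVP (with p functions on hydrogen) in a conductor-like polarizable continuum model of acetonitrile lies 4.8 kcal/mol over the calculated value. Regarding the shape of the profile, the blind forecast that the path would run in one stage holds: the path runs in one stage.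

Past the saddle point, for N3, C8 and Br4, at 97% of the stretch of the path in which the bonds change the electronic energy at B3LYP-D3(BJ)/ma-def2-SVP (with p functions on hydrogen) in a conductor-like polarizable continuum model of acetonitrile is 8.1 kcal/mol below the complex of the two partners, with N3-C8 at 1.61 Å (bond order 0.86), C8-Br4 at 2.90 Å (0.06). At 97% of that stretch the path is not yet at its end: the energy there lies 11.6 kcal/mol above the minimum at the product end of the path. The step has a reaction energy in electronic energy between the minima at the two ends of the path at B3LYP-D3(BJ)/ma-def2-SVP (with p functions on hydrogen) in a conductor-like polarizable continuum model of acetonitrile that comes to -19.7 kcal/mol.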